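The forecaster thought at once of the carbon that bears chlorine, in this reaction: `n1[c:9]([Cl:3])nc(cc1OCc1ccc(cc1)OC)-c1occc1.c1[c:5](cccc1)[O-:2]>>c1(-c2occc2)cc(OCc2ccc(OC)cc2)n[c:9](n1)[O:2][c:5]1ccccc1.[Cl-:3]`. In the drawing, C9-O2 forms and C9-Cl3 breaks. The change drawn is an attack of an anion on an aromatic carbon that bears a halogen.

What should make C9 open to attack? The forecaster reasoned that both ring nitrogens pull density from C9. It reasoned that they could carry the negative charge as the carbon puckers out of plane. It thought chloride a good leaving group and phenoxide a soft, delocalised, fairly weak nucleophile.

What should set the height of the barrier? The forecaster reasoned that the alkoxy group and the furan ring donate density into the pyrimidine ring, and that this would raise the barrier somewhat. It judged that the methoxybenzyl group matters mainly through contacts with the phenoxide oxygen, and that these contacts would add to the barrier as well. It reasoned that the charge of the anion is spread over the phenyl ring and must be handed to the pyrimidine ring. From these thoughts the forecaster inferred one figure for the barrier.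

What should the transition state look like? The forecaster pictured it near the addition adduct. It expected the oxygen to be largely bonded there, with a long new bond. It reasoned that the ring would absorb much of the charge at this point. Chloride should depart after the oxygen has bonded, and the carbon-chlorine bond should be only moderately stretched. The forecaster concluded with a length for each of the two bonds.

How high is the barrier, then? Both geometries and energies were computed with OrbMol v2 (a neural network potential). For the energies, gas-phase electronic energy is meant, counted from the partners' complex, save where noted. The step comes out with a 14.3 kcal/mol barrier. The blind forecast of 14.0 kcal/mol for the barrier lies 0.3 kcal/mol under the calculated value. The same calculation shows a reaction energy of -26.4 kcal/mol, between the minima at either end, the products staying together as one complex. One starting conformer lies behind the barrier.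

The carbon-oxygen bond comes next. Two distances describe it: a C9-O2 distance of 1.34 Å at the product end of the path and a C9-O2 distance of 1.89 Å at the saddle point. The forecast of 1.87 Å for C9-O2 is 0.02 Å shorter than the calculated value. GFN2-xTB supplied the Wiberg bond orders and the charges. The calculation adds a C9-O2 bond order of 0.39 in the transition structure and a C5-O2 bond order of 1.23.

What remains is the carbon-chlorine bond. The computed structure has a C9-Cl3 bond order of 0.90. Two distances frame this bond as well: a C9-Cl3 distance of 1.75 Å at the path's start and a C9-Cl3 distance of 1.78 Å at the transition state. The forecast of 2.03 Å for C9-Cl3 is 0.25 Å longer than the calculated value. The potential approximates ωB97M-V in def2-TZVPD. To match DFT on similar steps, the energy of the saddle point was lowered by three tenths of a kcal/mol.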